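The one bond to make in `COCc1cc[c:5]([N:7]=[N+:1]=[N-:9])[n:6]c1>>COCc1cc[c:5]2[n:7][n:1][n:9][n:6]2c1` is N6-N9, which joins the ring nitrogen N6 to N9 at the end of the azide chain. The drawing shows no bond that breaks outright, yet several bonds change their order: in the Kekulé form the order of C5-N7 goes up and the orders of N1-N7 and C5-N6 go down, while N1-N9 stays double in that form, though its computed order goes down. In the starting material the chain N7, N1, N9 hangs on C5, and C5 is the ring carbon bonded to N6. Closing N6-N9 therefore ties C5, N7, N1, N9 and N6 into a ring. As drawn, N1 carries a formal positive charge and N9 a formal negative charge, and the product carries neither. The product has a new five-membered ring fused to the six-membered ring of the starting material. The methoxymethyl group takes no part in the bonds that change.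

The step drawn here, read from left to right, is an azide-tetrazole ring closure.

A chemist looking at this drawing wants one number for the climb to the saddle point. How high is that climb? Does the number move with the kind of energy quoted, and where does the count start?

To fix the footing before any number appears: the level is ωB97M-V/def2-TZVP//B3LYP-D3(BJ)/def2-SVP in the gas phase and the energies are given in electronic energy, unless something else is named; a barrier is counted from the reactant at its lowest located minimum. For this saddle point the calculation finds a barrier of 19.9 kcal/mol in electronic energy above the reactant at its lowest located minimum at ωB97M-V/def2-TZVP//B3LYP-D3(BJ)/def2-SVP in the gas phase.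

Every figure from here on belongs to that same saddle point; only the bookkeeping changes. Zero-point energy is the vibrational energy that a molecule keeps even at absolute zero. With that term included, the step stands at a barrier of 19.4 kcal/mol in electronic energy with zero-point energy above the reactant at its lowest located minimum at ωB97M-V/def2-TZVP//B3LYP-D3(BJ)/def2-SVP in the gas phase. Checked on the geometry method alone, going from electronic energy to electronic energy with zero-point energy at B3LYP-D3(BJ)/def2-SVP in the gas phase moves the barrier, counted from the reactant at its lowest located minimum, by 0.5 kcal/mol, which counts as about the same.

Enthalpy is the next kind of energy to try. Here the step has a barrier of 18.8 kcal/mol in enthalpy above the reactant at its lowest located minimum at ωB97M-V/def2-TZVP//B3LYP-D3(BJ)/def2-SVP in the gas phase. On the same check, going from electronic energy to enthalpy at B3LYP-D3(BJ)/def2-SVP in the gas phase lowers the barrier, counted from the reactant at its lowest located minimum, by 1.1 kcal/mol.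

Free energy comes next, and the step shows a barrier of 20.3 kcal/mol in free energy (harmonic, 1 atm) above the reactant at its lowest located minimum at ωB97M-V/def2-TZVP//B3LYP-D3(BJ)/def2-SVP in the gas phase. The treatment of the low modes is the next thing to vary, and that version gives a barrier of 20.1 kcal/mol in free energy (low modes after Grimme, 1 atm) above the reactant at its lowest located minimum at ωB97M-V/def2-TZVP//B3LYP-D3(BJ)/def2-SVP in the gas phase. Then comes the standard state. The harmonic treatment on the new footing gives a barrier of 20.3 kcal/mol in free energy (harmonic, 1 M) above the reactant at its lowest located minimum at ωB97M-V/def2-TZVP//B3LYP-D3(BJ)/def2-SVP in the gas phase. The low-mode treatment on that footing gives a barrier of 20.1 kcal/mol in free energy (low modes after Grimme, 1 M) above the reactant at its lowest located minimum at ωB97M-V/def2-TZVP//B3LYP-D3(BJ)/def2-SVP in the gas phase.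

That leaves the starting point of the count. One molecule goes in, so there is no pair of partners to count from. The path, however, has a minimum of its own at its reactant end, and that minimum can serve as a zero. Counted from there, the step has a barrier of 19.9 kcal/mol in electronic energy above the minimum at the reactant end of the path at ωB97M-V/def2-TZVP//B3LYP-D3(BJ)/def2-SVP in the gas phase.

Where does the step lead?

The step has a reaction energy of -4.9 kcal/mol in electronic energy between the minima at the two ends of the path at ωB97M-V/def2-TZVP//B3LYP-D3(BJ)/def2-SVP in the gas phase. The same step has a reaction energy of 1.0 kcal/mol in electronic energy between the minima at the two ends of the path at B3LYP-D3(BJ)/def2-SVP in the gas phase.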